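`CC(C)(c1ccc([N+](=O)[O-])cc1)[C:3]#[CH:5].Cl[B:9](Cl)[Cl:6]>>CC(C)(c1ccc([N+](=O)[O-])cc1)/[C:3](=[CH:5]/[Cl:6])[B:9](Cl)Cl`

`CC(C)(C1CCC1)[C:3]#[CH:5].Cl[B:9](Cl)[Cl:6]>>CC(C)(C1CCC1)/[C:3](=[CH:5]/[Cl:6])[B:9](Cl)Cl`

The pair shown is made of two reactions of a single class: each time, from left to right as drawn, a haloboration of an alkyne, boron and the halogen adding to one side over four centres.

The single change between the two structures is one group: the 4-nitrophenyl member carries a 4-nitrophenyl ring where the cyclobutyl member carries a cyclobutyl ring. On the left-hand side of each reaction stand two molecules, a terminal alkyne and boron trichloride. The triple bond of the alkyne lies between C3 and C5; C5 bears the terminal hydrogen, and C3 is bonded to an unlabelled carbon that bears two methyl groups and the changed group. The boron atom B9 carries three chlorine atoms, among them Cl6. On the right-hand side of each reaction stands a single molecule. It has two bonds that the left-hand side lacks, C3-B9 and C5-Cl6, and B9-Cl6 is gone. C3-C5 is a triple bond on the left-hand side and a double bond on the right-hand side. The changed group takes part in none of these bonds. It is attached to the unlabelled carbon, and that carbon is attached to C3, so one carbon separates the group from C3 on each side of each reaction. The point of attachment in the 4-nitrophenyl member is the ring carbon opposite the nitro group, and in the cyclobutyl member it is a carbon of the four-membered ring.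

The reaction energies compared are electronic ones, from the single level B3LYP-D3(BJ)/def2-SVP; a difference of 1.0 kcal/mol or less is too close to call; above that, the lower reaction energy is the more negative or less positive one; the same structures, those optimised in the gas phase, are used in both media; for both members the reaction energy is taken between the separate, relaxed molecules of the two sides, right-hand side less left-hand side.

In the gas phase the reaction energy of the 4-nitrophenyl member is -19.4 kcal/mol and that of the cyclobutyl member -17.0 kcal/mol: a difference of 2.4 kcal/mol, and the 4-nitrophenyl member lies lower.

The 4-nitrophenyl member's reaction energy in a conductor-like polarizable continuum model of toluene amounts to -19.1 kcal/mol, the cyclobutyl member's to -16.5 kcal/mol: a difference of 2.6 kcal/mol, and the 4-nitrophenyl member lies lower.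

On paper, the cyclobutyl member's reaction forwards and the 4-nitrophenyl member's backwards add up to an exchange, whose energy is the cyclobutyl member's reaction energy less the 4-nitrophenyl member's.

The step from the gas phase to the conductor-like model of toluene changes the reaction energy of the 4-nitrophenyl member by +0.3 kcal/mol and that of the cyclobutyl member by +0.5 kcal/mol; that takes the difference from +2.4 kcal/mol to +2.6 kcal/mol: a change of 0.2 kcal/mol.

From 61 reactions of this class 52 pairs were formed and counted: a reaction energy shifts by 0.6 kcal/mol in the median, a difference by 0.2 kcal/mol (sizes only); eight in ten differences change by 0.2 kcal/mol at most; a lower member can be named in the gas phase in 28 pairs: in the conductor-like model of toluene the same member is lower in 26, the other in none, and the call is too close in 2; this pair is one of the pairs counted for the class.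

Given a further pair from this class, the difference in the gas phase is kept as the estimate in the conductor-like model of toluene, with 0.2 kcal/mol either way covering eight cases out of ten; the lower member stays the lower in 26 of 28 pairs that can be ranked; for a single reaction energy the median shift is 0.6 kcal/mol: at least twice a difference's 0.2 kcal/mol; the 0.2 kcal/mol reflects how the differences scatter, not how accurate the continuum model is.

This pair's own difference changes by 0.2 kcal/mol between the two settings, within the rule's 0.2 kcal/mol; in the gas phase as in the conductor-like model of toluene, the lower reaction energy belongs to the 4-nitrophenyl member.

How often such an estimate holds was counted on some computed cases of the class; for further cases it may hold less often.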